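Look at what sits on the reacting atoms. In `CC(C)(C)[CH:1]=[C:2]=O`, C1 carries a tert-butyl group and one hydrogen and is double-bonded to C2, whose other double bond goes to an oxygen. In `CC(C)[CH:9]=[O:4]`, C9 carries an isopropyl group and one hydrogen and is double-bonded to O4. What has to happen? Two bonds form: C1-C9 and C2-O4. C1-C2 drops to a single bond, and so does C9-O4. The product `CC(C)[C@@H]1OC(=O)[C@H]1C(C)(C)C` holds a four-membered ring, with the tert-butyl and isopropyl groups on neighbouring ring carbons.

Where was the saddle point found? At B3LYP-D3(BJ)/def2-SVP, where it was optimised along with the minima on both sides. Every other level you will meet is a single point on those geometries. So what does a change of level do to the barrier? How high is the barrier at each level? And what is the reaction energy at each one? One convention before any energy: unless something else is named, an energy here is an electronic energy at B3LYP-D3(BJ)/def2-SVP in the gas phase, and a barrier is counted from the separated molecules.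

Take the shifts one level at a time. You begin here: set against B3LYP-D3(BJ)/def2-SVP, M06-2X/6-31G(d)//B3LYP-D3(BJ)/def2-SVP raises the barrier, counted from the separated molecules, by 2.5 kcal/mol, both in electronic energy in the gas phase. Now try a second basis set: set against B3LYP-D3(BJ)/def2-SVP, M06-2X/6-311+G(d,p)//B3LYP-D3(BJ)/def2-SVP raises the barrier, counted from the separated molecules, by 5.2 kcal/mol, both in electronic energy in the gas phase. With a third basis set, set against B3LYP-D3(BJ)/def2-SVP, M06-2X/def2-TZVP//B3LYP-D3(BJ)/def2-SVP raises the barrier, counted from the separated molecules, by 5.1 kcal/mol, both in electronic energy in the gas phase. Now turn to the remaining pair of levels: set against B3LYP-D3(BJ)/def2-SVP, PBE0-D3(BJ)/def2-SVP//B3LYP-D3(BJ)/def2-SVP lowers the barrier, counted from the separated molecules, by 1.8 kcal/mol, both in electronic energy in the gas phase. And the last of them? Set against B3LYP-D3(BJ)/def2-SVP, PBE0-D3(BJ)/def2-TZVP//B3LYP-D3(BJ)/def2-SVP moves the barrier, counted from the separated molecules, by 0.6 kcal/mol, which counts as about the same, both in electronic energy in the gas phase.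

So how high is the barrier itself? The calculation gives a barrier in electronic energy above the separated molecules at B3LYP-D3(BJ)/def2-SVP in the gas phase that comes to 18.8 kcal/mol. Next in the same order you have a barrier in electronic energy above the separated molecules at M06-2X/6-31G(d)//B3LYP-D3(BJ)/def2-SVP in the gas phase that comes to 21.3 kcal/mol. Then comes a barrier in electronic energy above the separated molecules at M06-2X/6-311+G(d,p)//B3LYP-D3(BJ)/def2-SVP in the gas phase that comes to 24.1 kcal/mol. After that stands a barrier in electronic energy above the separated molecules at M06-2X/def2-TZVP//B3LYP-D3(BJ)/def2-SVP in the gas phase that comes to 23.9 kcal/mol. The other pair opens with a barrier in electronic energy above the separated molecules at PBE0-D3(BJ)/def2-SVP//B3LYP-D3(BJ)/def2-SVP in the gas phase that comes to 17.0 kcal/mol. It closes with a barrier in electronic energy above the separated molecules at PBE0-D3(BJ)/def2-TZVP//B3LYP-D3(BJ)/def2-SVP in the gas phase that comes to 18.2 kcal/mol.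

What about the two ends of the step? Take the levels in the same order once more. You start from a reaction energy in electronic energy between the separate, relaxed molecules of the two sides at B3LYP-D3(BJ)/def2-SVP in the gas phase that comes to -35.5 kcal/mol. Beside it you can write a reaction energy in electronic energy between the separate, relaxed molecules of the two sides at M06-2X/6-31G(d)//B3LYP-D3(BJ)/def2-SVP in the gas phase that comes to -40.6 kcal/mol. Then you have a reaction energy in electronic energy between the separate, relaxed molecules of the two sides at M06-2X/6-311+G(d,p)//B3LYP-D3(BJ)/def2-SVP in the gas phase that comes to -34.9 kcal/mol. Next comes a reaction energy in electronic energy between the separate, relaxed molecules of the two sides at M06-2X/def2-TZVP//B3LYP-D3(BJ)/def2-SVP in the gas phase that comes to -34.4 kcal/mol. The computed list continues with a reaction energy in electronic energy between the separate, relaxed molecules of the two sides at PBE0-D3(BJ)/def2-SVP//B3LYP-D3(BJ)/def2-SVP in the gas phase that comes to -43.4 kcal/mol. Closing it is a reaction energy in electronic energy between the separate, relaxed molecules of the two sides at PBE0-D3(BJ)/def2-TZVP//B3LYP-D3(BJ)/def2-SVP in the gas phase that comes to -38.5 kcal/mol.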